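`[H]/N=[C:8]([CH:9]=O)/[C:6](C)=[N:7]\O`

Let us start with the bonds. C9-N7 forms and C8-C9 breaks: the formyl carbon C9 leaves C8 and ends up on the oxime nitrogen N7. You can read this off the labelled reaction, `[H]/N=[C:8]([CH:9]=O)/[C:6](C)=[N:7]\O>>C[C:6]([N:7](O)[CH:9]=O)=[C:8]=N`.

What else do the drawings tell you? In the reactant `[H]/N=[C:8]([CH:9]=O)/[C:6](C)=[N:7]\O`, C9 is attached to the imine carbon C8, C8 is attached to C6, and C6 carries a methyl group and a double bond to N7, which bears the hydroxyl group. In the product `C[C:6]([N:7](O)[CH:9]=O)=[C:8]=N`, N7 holds both the hydroxyl group and the formyl group. C6-N7 drops to a single bond. C6-C8 rises to a double bond, so C8 now has a double bond on each side.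

Which atoms take part at the saddle point? C9, C8, C6 and N7, and there the reacting atoms form a ring of four atoms.

Now the open questions. How high is the barrier for this shift of a formyl group? And how far does the number differ when other levels are applied to the optimised structures? You need a convention before any energy: what follows is electronic energy at B3LYP-D3(BJ)/def2-SVP in the gas phase wherever nothing else is named, with each barrier counted from the minimum at the reactant end of the path.

At the geometry's own level the climb comes out as a 65.9 kcal/mol barrier in electronic energy above the minimum at the reactant end of the path at B3LYP-D3(BJ)/def2-SVP in the gas phase. The step itself has an 8.6 kcal/mol reaction energy in electronic energy between the minima at the two ends of the path at B3LYP-D3(BJ)/def2-SVP in the gas phase.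

Next, take the level whose name leaves out the dispersion term. A single point yields a 66.1 kcal/mol barrier in electronic energy above the minimum at the reactant end of the path at B3LYP/def2-SVP//B3LYP-D3(BJ)/def2-SVP in the gas phase. As for the shift, going from B3LYP-D3(BJ)/def2-SVP to B3LYP/def2-SVP//B3LYP-D3(BJ)/def2-SVP, in electronic energy in the gas phase, moves the barrier, counted from the minimum at the reactant end of the path, by 0.2 kcal/mol, which counts as about the same. Between the two minima you find an 8.0 kcal/mol reaction energy in electronic energy between the minima at the two ends of the path at B3LYP/def2-SVP//B3LYP-D3(BJ)/def2-SVP in the gas phase.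

What about the third level, which changes both parts of the name? Here the calculation gives a 69.1 kcal/mol barrier in electronic energy above the minimum at the reactant end of the path at ωB97M-V/def2-TZVP//B3LYP-D3(BJ)/def2-SVP in the gas phase. The two ends of the path are separated by an 11.9 kcal/mol reaction energy in electronic energy between the minima at the two ends of the path at ωB97M-V/def2-TZVP//B3LYP-D3(BJ)/def2-SVP in the gas phase. Set against the starting level, going from B3LYP-D3(BJ)/def2-SVP to ωB97M-V/def2-TZVP//B3LYP-D3(BJ)/def2-SVP, in electronic energy in the gas phase, raises the barrier, counted from the minimum at the reactant end of the path, by 3.2 kcal/mol.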